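On the board we have `C[CH:6]=[N+:8]=[N-:2].C[C:4]#[C:1]CO>>C[C@@H:6]1[N:8]=[N:2][C:4](C)=[C:1]1CO`. C6 carries a methyl group and a hydrogen and is bonded to N8, and N8 in turn is bonded to the terminal N2. Across the triple bond, C4 carries a methyl group and C1 a hydroxymethyl group. As drawn, from left to right, this step is a 1,3-dipolar cycloaddition of a diazo compound to an alkyne. The new bonds are C6-C1 and N2-C4, and in the drawn product they close a five-membered ring. C6-N8 drops to a single bond, and C1-C4 drops from a triple to a double bond.

How high should the climb be? The forecaster reasoned that an alkyne with no polarizing substituent would have a higher barrier than a terminal or electron-poor alkyne. The forecaster expected a strongly exothermic reaction, with two pi bonds traded for two new sigma bonds.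

We need one convention before any number: what follows is electronic energy at ωB97M-V/def2-TZVP on geometries from B3LYP-D3(BJ)/def2-SVP in the gas phase, with each barrier counted from the separated molecules, wherever nothing else is named. The saddle point carries a barrier of 15.4 kcal/mol above the separated molecules, in electronic energy at ωB97M-V/def2-TZVP//B3LYP-D3(BJ)/def2-SVP in the gas phase. The blind forecast of 19.0 kcal/mol for the barrier in electronic energy above the separated molecules at ωB97M-V/def2-TZVP//B3LYP-D3(BJ)/def2-SVP in the gas phase lies 3.6 kcal/mol over the calculated value.

Now we go through the kinds of energy. Zero-point energy is the vibrational energy that a molecule keeps even in its lowest state. With it included we reach a barrier of 16.7 kcal/mol above the separated molecules, in electronic energy with zero-point energy at ωB97M-V/def2-TZVP//B3LYP-D3(BJ)/def2-SVP in the gas phase. For enthalpy we write down a barrier of 16.0 kcal/mol above the separated molecules, in enthalpy at ωB97M-V/def2-TZVP//B3LYP-D3(BJ)/def2-SVP in the gas phase. Free energy brings us to a barrier of 30.2 kcal/mol above the separated molecules, in free energy (harmonic, 1 atm) at ωB97M-V/def2-TZVP//B3LYP-D3(BJ)/def2-SVP in the gas phase. The low modes enter with a barrier of 29.8 kcal/mol above the separated molecules, in free energy (low modes after Grimme, 1 atm) at ωB97M-V/def2-TZVP//B3LYP-D3(BJ)/def2-SVP in the gas phase. The other standard state gives a barrier of 28.3 kcal/mol above the separated molecules, in free energy (harmonic, 1 M) at ωB97M-V/def2-TZVP//B3LYP-D3(BJ)/def2-SVP in the gas phase. With both changes in place we arrive at a barrier of 27.9 kcal/mol above the separated molecules, in free energy (low modes after Grimme, 1 M) at ωB97M-V/def2-TZVP//B3LYP-D3(BJ)/def2-SVP in the gas phase.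

Next we keep the structures and vary the level of theory. On the geometries optimised at B3LYP-D3(BJ)/def2-SVP, the saddle point's and those of the minima on both sides, the barrier in electronic energy above the separated molecules in the gas phase comes to 12.3 kcal/mol at B3LYP-D3(BJ)/def2-SVP, 17.0 kcal/mol at M06-2X/def2-TZVP, 11.9 kcal/mol at PBE0-D3(BJ)/def2-SVP and 15.4 kcal/mol at ωB97M-V/def2-TZVP. Taking the first comparison with the geometry's own level, in electronic energy in the gas phase, the change from B3LYP-D3(BJ)/def2-SVP to M06-2X/def2-TZVP//B3LYP-D3(BJ)/def2-SVP raises the barrier, counted from the separated molecules, by 4.7 kcal/mol. For the second functional, in electronic energy in the gas phase, the change from B3LYP-D3(BJ)/def2-SVP to PBE0-D3(BJ)/def2-SVP//B3LYP-D3(BJ)/def2-SVP moves the barrier, counted from the separated molecules, by 0.4 kcal/mol: the two values count as about the same.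

Solvent comes last, and we begin with acetonitrile: the barrier, counted from the separated molecules, rises by 1.1 kcal/mol on the way from the gas phase into a conductor-like polarizable continuum model of acetonitrile, at B3LYP-D3(BJ)/def2-SVP, in electronic energy. Staying with that solvent, the barrier, counted from the separated molecules, moves by 0.9 kcal/mol on the way from the gas phase into the SMD (solvation model based on density) continuum model of acetonitrile, at B3LYP-D3(BJ)/def2-SVP, in electronic energy: the two values count as about the same. Toluene is next: the barrier, counted from the separated molecules, moves by 0.7 kcal/mol on the way from the gas phase into a conductor-like polarizable continuum model of toluene, at B3LYP-D3(BJ)/def2-SVP, in electronic energy: the two values count as about the same. Its second model completes the set: the barrier, counted from the separated molecules, moves by 0.8 kcal/mol on the way from the gas phase into the SMD (solvation model based on density) continuum model of toluene, at B3LYP-D3(BJ)/def2-SVP, in electronic energy: the two values count as about the same.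

Where does the step lead? We read a -51.5 kcal/mol reaction energy between the minima at the two ends of the path, in electronic energy at B3LYP-D3(BJ)/def2-SVP in the gas phase. The step ends in a -54.8 kcal/mol reaction energy between the minima at the two ends of the path, in electronic energy at ωB97M-V/def2-TZVP//B3LYP-D3(BJ)/def2-SVP in the gas phase. The calculation also has a -58.9 kcal/mol reaction energy between the separate, relaxed molecules of the two sides, in electronic energy at ωB97M-V/def2-TZVP//B3LYP-D3(BJ)/def2-SVP in the gas phase. The blind forecast of -41.0 kcal/mol for the reaction energy in electronic energy between the separate, relaxed molecules of the two sides at ωB97M-V/def2-TZVP//B3LYP-D3(BJ)/def2-SVP in the gas phase lies 17.9 kcal/mol over the calculated value.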